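`Cc1ccc([N+:8]([CH-:6][C:1](C)=[CH2:4])=[CH2:5])cc1`

Start with the bonds to be made and broken at C5, C4, C1, C6 and N8 in this reaction: `Cc1ccc([N+:8]([CH-:6][C:1](C)=[CH2:4])=[CH2:5])cc1>>Cc1ccc([N:8]2[CH:6]=[C:1](C)[CH2:4][CH2:5]2)cc1`. The step drawn here, read from left to right, is a 1,5-electrocyclisation of a C-vinyl azomethine ylide. The starting molecule is overall neutral and carries two formal charges: plus on N8 and minus on C6. N8 bears a para-tolyl group and is drawn with a double bond to C5, a methylene end. C6 carries one hydrogen and has single bonds to N8 and C1. C1 bears a methyl group and is drawn with a double bond to C4, the second methylene end. These atoms make an open chain of five, running C5, N8, C6, C1, C4, with C5 and C4 at its two ends. The new bond is C5-C4. N8-C5 drops to a single bond, C1-C4 drops to a single bond, and C6-C1 rises to a double bond. The product is an uncharged five-membered ring containing N8, in which C4 and C5 are now ring methylene groups and the formal charges are gone. Both barriers are electronic energies in the gas phase, counted from the reactant at its lowest located minimum, on geometries from B3LYP-D3(BJ)/def2-SVP. The barrier of this step: 8.8 kcal/mol at B3LYP/def2-SVP; 8.3 kcal/mol at B3LYP-D3(BJ)/def2-SVP; the move, -0.5 kcal/mol. That move has a median of -0.5 kcal/mol in its class (102 steps computed alike) and runs from -1.0 kcal/mol to +0.1 kcal/mol in eight of ten: this step lies inside that span. A small median move, -0.5 kcal/mol: the allowance is what to mind; what carries over to a next step computed alike is the barrier at B3LYP/def2-SVP plus the class's median, with an allowance of 0.6 kcal/mol, as an estimate of the barrier at B3LYP-D3(BJ)/def2-SVP: it held in eight of ten or more of these steps. This step's own barriers, 8.8 kcal/mol at B3LYP/def2-SVP and 8.3 kcal/mol at B3LYP-D3(BJ)/def2-SVP, differ by 0.5 kcal/mol; once the median is added the distance is 0.0 kcal/mol (the sum: 8.3 kcal/mol): within the allowance. This step is one of the 102 steps counted.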